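Exam question: for the step `C[C@@H:7]1[CH:4]=[C:9](c2ccccn2)[CH2:1][C:5]1=[O:3]>>C/[CH:7]=[CH:4]/[C:9](c1ccccn1)=[CH2:1].[C-:5]#[O+:3]`, which bonds change and what is its barrier? C7-C5 and C1-C5 have to be broken, and double bonds have to be made between C7 and C4 and between C9 and C1. As drawn, from left to right, this step is a cheletropic loss of carbon monoxide from a cyclic ketone to a diene. The reactant is a five-membered cyclic ketone whose ring runs through C5, C7, C4, C9 and C1. C5 is the carbonyl carbon, double-bonded to O3, and its two ring neighbours are C7 and C1. C7 is a stereocentre that bears a methyl group and one hydrogen, and C1 is a methylene group. The ring double bond is C4-C9: C4 bears one hydrogen, and C9 bears a pyridine ring, joined through the carbon next to the ring nitrogen. In the products, C5 and O3 are carbon monoxide, drawn with a triple bond, a formal negative charge on C5 and a formal positive charge on O3. The other product is an open-chain diene. In it, C7-C4 rises to a double bond, with the methyl group on C7 and C9 drawn trans across it, C9-C1 rises to a double bond that ends in a methylene group, and C4-C9 drops to a single bond. Both barriers count from the reactant at its lowest located minimum, at B3LYP-D3(BJ)/def2-SVP, with geometries and harmonic frequencies of that level, as an ideal gas at 298.15 K and 1 atm; in this class one molecule passes through the saddle point. Three terms lead from the electronic barrier to the free energy of activation: zero-point energy, thermal enthalpy, and minus the temperature times the entropy, each as a change. For this step the calculation gives 52.0 kcal/mol in electronic energy and 48.5 kcal/mol in free energy: its correction is -3.5 kcal/mol. One molecule keeps its translation and nearly all its rotation: the entropy term alone comes to -1.3 kcal/mol. Four in five of 386 counted steps of the class show a correction from -3.6 kcal/mol to -2.4 kcal/mol, median -3.0 kcal/mol; this step's correction lies inside that range. Taking 3.0 kcal/mol off the electronic barrier of each of these steps gave the one in free energy to within 0.6 kcal/mol in at least four cases in five: the margin to keep. Applied here the rule yields 49.0 kcal/mol, the calculation 48.5 kcal/mol; that leaves 0.5 kcal/mol, which is inside the margin.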